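Let us put the two molecules side by side and read what is drawn. The first is `FC(F)(F)[C:7]#[N+:1][O-:5]`: C7 carries the trifluoromethyl group and is triply bonded to N1, N1 bears a formal positive charge, and O5 at the end bears the formal negative charge. The second is `O=C[C:4](Cl)=[CH2:3]`: C4 carries both a chlorine and the aldehyde group, while C3 is a plain methylene end. In the product, `O=C[C@@:4]1(Cl)[C:7](C(F)(F)F)=[N:1][O:5][CH2:3]1`, we see a five-membered ring as drawn.

Which bonds have to change to get there? C7-C4 forms and O5-C3 forms, two new bonds in the same step. C7-N1 drops to a double bond, and C4-C3 drops to a single bond. So the substituted carbon of the alkene ends up next to the carbon with the trifluoromethyl group, and the methylene end goes to oxygen. At the saddle point the reacting atoms form a ring of five atoms, and the aldehyde's carbonyl group is s-cis to the reacting C4-C3 double bond.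

The saddle point and the minima on both sides were optimised at B3LYP-D3(BJ)/def2-SVP; each other level we look at is a single point on those geometries. Before we write any energy on the board we fix our convention: unless something else is named, an energy here is an electronic energy at B3LYP-D3(BJ)/def2-SVP in the gas phase, and a barrier is counted from the separated molecules.

Now the questions. How high is this barrier, and how much does the number depend on the level we ask? What does each other level do to it? We take the levels by name, one after another.

We begin with the sibling of the geometry's own level: set against B3LYP-D3(BJ)/def2-SVP, B3LYP/6-31G(d)//B3LYP-D3(BJ)/def2-SVP raises the barrier, counted from the separated molecules, by 5.8 kcal/mol, both in electronic energy in the gas phase. Next in line, set against B3LYP-D3(BJ)/def2-SVP, M06-2X/6-311+G(d,p)//B3LYP-D3(BJ)/def2-SVP raises the barrier, counted from the separated molecules, by 4.5 kcal/mol, both in electronic energy in the gas phase. With the other basis set, set against B3LYP-D3(BJ)/def2-SVP, M06-2X/def2-TZVP//B3LYP-D3(BJ)/def2-SVP raises the barrier, counted from the separated molecules, by 7.4 kcal/mol, both in electronic energy in the gas phase. Then, set against B3LYP-D3(BJ)/def2-SVP, PBE0-D3(BJ)/def2-TZVP//B3LYP-D3(BJ)/def2-SVP raises the barrier, counted from the separated molecules, by 3.3 kcal/mol, both in electronic energy in the gas phase. To close the list, set against B3LYP-D3(BJ)/def2-SVP, ωB97X-D/def2-SVP//B3LYP-D3(BJ)/def2-SVP raises the barrier, counted from the separated molecules, by 4.3 kcal/mol, both in electronic energy in the gas phase.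

Now the barriers themselves, in the same order. The starting number is a 9.0 kcal/mol barrier in electronic energy above the separated molecules at B3LYP-D3(BJ)/def2-SVP in the gas phase. Beside it we write a 14.7 kcal/mol barrier in electronic energy above the separated molecules at B3LYP/6-31G(d)//B3LYP-D3(BJ)/def2-SVP in the gas phase. The calculation then gives a 13.5 kcal/mol barrier in electronic energy above the separated molecules at M06-2X/6-311+G(d,p)//B3LYP-D3(BJ)/def2-SVP in the gas phase. Under that goes a 16.4 kcal/mol barrier in electronic energy above the separated molecules at M06-2X/def2-TZVP//B3LYP-D3(BJ)/def2-SVP in the gas phase. The next line is a 12.3 kcal/mol barrier in electronic energy above the separated molecules at PBE0-D3(BJ)/def2-TZVP//B3LYP-D3(BJ)/def2-SVP in the gas phase. The column ends with a 13.3 kcal/mol barrier in electronic energy above the separated molecules at ωB97X-D/def2-SVP//B3LYP-D3(BJ)/def2-SVP in the gas phase.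

And how much energy separates the two sides of the step? At the geometry's own level we find a reaction energy in electronic energy between the separate, relaxed molecules of the two sides at B3LYP-D3(BJ)/def2-SVP in the gas phase that comes to -43.7 kcal/mol. Then comes a reaction energy in electronic energy between the separate, relaxed molecules of the two sides at B3LYP/6-31G(d)//B3LYP-D3(BJ)/def2-SVP in the gas phase that comes to -40.1 kcal/mol. The computed entry after that is a reaction energy in electronic energy between the separate, relaxed molecules of the two sides at M06-2X/6-311+G(d,p)//B3LYP-D3(BJ)/def2-SVP in the gas phase that comes to -50.2 kcal/mol. We add a reaction energy in electronic energy between the separate, relaxed molecules of the two sides at M06-2X/def2-TZVP//B3LYP-D3(BJ)/def2-SVP in the gas phase that comes to -46.5 kcal/mol. Below it stands a reaction energy in electronic energy between the separate, relaxed molecules of the two sides at PBE0-D3(BJ)/def2-TZVP//B3LYP-D3(BJ)/def2-SVP in the gas phase that comes to -46.2 kcal/mol. The remaining entry is a reaction energy in electronic energy between the separate, relaxed molecules of the two sides at ωB97X-D/def2-SVP//B3LYP-D3(BJ)/def2-SVP in the gas phase that comes to -49.1 kcal/mol.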